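Two carbons stand at the ends of the open chain in `C[C:2](=[CH2:4])[N-:5][N+:1]#[C:6]c1cc(F)cc(F)c1>>C[C:2]1=[N:5][N:1]=[C:6](c2cc(F)cc(F)c2)[CH2:4]1`: C4 is a terminal methylene carbon, and C6 carries a phenyl ring with fluorine atoms at both meta positions. The step drawn here, read from left to right, is a 1,5-electrocyclisation of an N-vinyl nitrile imine.

The reactant is an open chain with formal charges of opposite sign on two bonded nitrogens: N5 bears the negative charge and N1 the positive one. N1 is triply bonded to C6, and N5 is singly bonded to C2. C2 carries a methyl group and is doubly bonded to C4, so the vinyl unit hangs on N5. The product is an uncharged five-membered ring of C2, N5, N1, C6 and C4, in which the methylene carbon C4 lies between C2 and C6. One bond is new on the product side: C6-C4, which joins the methylene carbon to the carbon bearing the aryl ring. No bond breaks as drawn. C2-C4 drops to a single bond. N5-C2 rises to a double bond. C6-N1, a triple bond in the reactant, is a double bond in the product. Both formal charges are gone on the product side.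

A reaction energy is the difference between the reactant and the product, each at its lowest located minimum; both levels are run on one set of geometries, from B3LYP-D3(BJ)/def2-SVP; the comparison is of electronic energies in the gas phase. From B3LYP-D3(BJ)/def2-SVP to ωB97M-V/def2-TZVP this step's reaction energy goes from -41.2 kcal/mol to -52.9 kcal/mol; that is a shift of -11.7 kcal/mol. For this class (133 counted steps), the same change of level shifts the reaction energy by -11.2 kcal/mol in the median, by -12.4 kcal/mol to -10.3 kcal/mol in eight of ten; among those counted, this step lies inside that span. For a further step in this class, the estimate of the reaction energy at ωB97M-V/def2-TZVP is the value at B3LYP-D3(BJ)/def2-SVP less 11.2 kcal/mol; the margin is 1.2 kcal/mol, that span's farthest reach from its median; such a margin covers the move from one level to the other and says nothing of the error left at the second. Worked on this step, -41.2 kcal/mol less 11.2 kcal/mol makes -52.4 kcal/mol, where ωB97M-V/def2-TZVP gives -52.9 kcal/mol; the difference, 0.5 kcal/mol, is inside the margin.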